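Read as drawn, `O=c1o[cH:6][cH:8][cH:1][cH:7]1.COB(OC)/[CH:2]=[CH:5]/C>>COB(OC)[C@@H:2]1[C@H:7]2C(=O)O[C@H:6]([CH:8]=[CH:1]2)[C@H:5]1C` puts a dimethoxyboryl group on C2 and a methyl group on C5 of the alkene, while in the pyrone ring C6 stands next to the ring oxygen and C7 next to the carbonyl carbon. C7-C2 and C6-C5 form, so the boron-bearing carbon ends up joined to the carbon beside the carbonyl. C2-C5, C1-C7 and C6-C8 drop to single bonds and C1-C8 rises to a double bond. The step drawn here, read from left to right, is a Diels-Alder reaction of a 2-pyrone with an alkene.

The forecaster reasoned that the boryl group would be mildly electron-withdrawing and that the pyrone would be a moderately electron-poor diene. It reasoned that neither partner would be strongly activated, so the electronic push should be modest. The forecaster expected the surrendered delocalisation of the ring to raise the barrier somewhat. It expected the methyl group on C5 to slow the step slightly. For the reaction energy, the forecaster reasoned that trading two pi bonds for two sigma bonds should be strongly exothermic, but it expected the lost delocalisation and the new bicyclic bridge to offset a sizable fraction of that gain.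

Barriers are counted from the separated molecules; unless something else is named they are given in electronic energy, in the gas phase, at ωB97M-V/def2-TZVP//B3LYP-D3(BJ)/def2-SVP. For the saddle point, the calculation finds a barrier in electronic energy above the separated molecules at ωB97M-V/def2-TZVP//B3LYP-D3(BJ)/def2-SVP in the gas phase that comes to 17.1 kcal/mol. On this climb, the blind forecast of 23.0 kcal/mol for the barrier in electronic energy above the separated molecules at ωB97M-V/def2-TZVP//B3LYP-D3(BJ)/def2-SVP in the gas phase was 5.9 kcal/mol too high.

Zero-point motion brings a barrier in electronic energy with zero-point energy above the separated molecules at ωB97M-V/def2-TZVP//B3LYP-D3(BJ)/def2-SVP in the gas phase that comes to 18.9 kcal/mol. At the geometry's own level, going from electronic energy to electronic energy with zero-point energy at B3LYP-D3(BJ)/def2-SVP in the gas phase raises the barrier, counted from the separated molecules, by 1.8 kcal/mol. Enthalpy comes next, with a barrier in enthalpy above the separated molecules at ωB97M-V/def2-TZVP//B3LYP-D3(BJ)/def2-SVP in the gas phase that comes to 18.1 kcal/mol.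

The free energy of activation is the difference in Gibbs energy between the saddle point and the separated molecules, the quantity that enters the rate of a step. The harmonic treatment yields a barrier in free energy (harmonic, 1 atm) above the separated molecules at ωB97M-V/def2-TZVP//B3LYP-D3(BJ)/def2-SVP in the gas phase that comes to 33.0 kcal/mol. With the low modes treated after Grimme, the calculation arrives at a barrier in free energy (low modes after Grimme, 1 atm) above the separated molecules at ωB97M-V/def2-TZVP//B3LYP-D3(BJ)/def2-SVP in the gas phase that comes to 33.6 kcal/mol. The standard state is the remaining choice here. The harmonic treatment then yields a barrier in free energy (harmonic, 1 M) above the separated molecules at ωB97M-V/def2-TZVP//B3LYP-D3(BJ)/def2-SVP in the gas phase that comes to 31.1 kcal/mol, and the Grimme treatment yields a barrier in free energy (low modes after Grimme, 1 M) above the separated molecules at ωB97M-V/def2-TZVP//B3LYP-D3(BJ)/def2-SVP in the gas phase that comes to 31.7 kcal/mol. At the geometry's own level, going from electronic energy to free energy (low modes after Grimme, 1 M) at B3LYP-D3(BJ)/def2-SVP in the gas phase raises the barrier, counted from the separated molecules, by 14.6 kcal/mol.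

The level of theory can be varied as well. With the saddle point and the minima on both sides kept as optimised at B3LYP-D3(BJ)/def2-SVP, the barrier in electronic energy above the separated molecules in the gas phase comes to 12.7 kcal/mol at B3LYP-D3(BJ)/def2-SVP, 14.9 kcal/mol at M06-2X/6-311+G(d,p), 13.5 kcal/mol at M06-2X/6-31G(d), 15.5 kcal/mol at ωB97X-D/def2-SVP and 17.1 kcal/mol at ωB97M-V/def2-TZVP. Set against the geometry's own level, in electronic energy in the gas phase, the change from B3LYP-D3(BJ)/def2-SVP to M06-2X/6-311+G(d,p)//B3LYP-D3(BJ)/def2-SVP raises the barrier, counted from the separated molecules, by 2.2 kcal/mol, and in electronic energy in the gas phase, the change from B3LYP-D3(BJ)/def2-SVP to M06-2X/6-31G(d)//B3LYP-D3(BJ)/def2-SVP moves the barrier, counted from the separated molecules, by 0.8 kcal/mol, which counts as about the same. Likewise, in electronic energy in the gas phase, the change from B3LYP-D3(BJ)/def2-SVP to ωB97X-D/def2-SVP//B3LYP-D3(BJ)/def2-SVP raises the barrier, counted from the separated molecules, by 2.8 kcal/mol.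

The path leads on to the bicyclic product. The path has a reaction energy of -19.7 kcal/mol in electronic energy between the minima at the two ends of the path at ωB97M-V/def2-TZVP//B3LYP-D3(BJ)/def2-SVP in the gas phase. The step shows a reaction energy of -12.1 kcal/mol in electronic energy between the minima at the two ends of the path at B3LYP-D3(BJ)/def2-SVP in the gas phase. The step also has a reaction energy of -27.6 kcal/mol in electronic energy between the separate, relaxed molecules of the two sides at ωB97M-V/def2-TZVP//B3LYP-D3(BJ)/def2-SVP in the gas phase. The blind forecast of -13.0 kcal/mol for the reaction energy in electronic energy between the separate, relaxed molecules of the two sides at ωB97M-V/def2-TZVP//B3LYP-D3(BJ)/def2-SVP in the gas phase was 14.6 kcal/mol too high.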